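Which bonds have to be made and broken in `C=CC[N+:2](=[CH2:3])[O-:4].C1CC1[C:1]#[CH:9]>>C=CC[N:2]1[CH2:3][C:1](C2CC2)=[CH:9][O:4]1`?

The step drawn here, read from left to right, is a 1,3-dipolar cycloaddition of a nitrone to an alkyne.

Two bonds have to be made: C3-C1 and O4-C9. Nothing is drawn as breaking outright. What gives way is multiple bonding: C3-N2 drops to a single bond, and C1-C9 drops to a double bond.

Now take the molecules in turn, starting with the nitrone, `C=CC[N+:2](=[CH2:3])[O-:4]`. Its nitrogen, N2, has three neighbours: the doubly bonded methylene carbon C3, the oxygen O4, and an allyl group, attached through that group's methylene end. N2 carries the formal positive charge. O4 carries the formal negative charge and is bonded to N2 alone. C3 has two hydrogens, and N2 is its one neighbour other than hydrogen. The carbon-carbon double bond of the allyl group stands away from the reacting atoms and is drawn unchanged in the product.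

The alkyne is `C1CC1[C:1]#[CH:9]`. Its triple bond joins C1 to C9. C1 carries a cyclopropyl group, and C9 is the terminal carbon with one hydrogen. The labels pair the ends of the two molecules: the methylene carbon C3 meets the substituted carbon C1, and the oxygen O4 meets the terminal carbon C9.

The product, `C=CC[N:2]1[CH2:3][C:1](C2CC2)=[CH:9][O:4]1`, holds a new five-membered ring made up of N2, C3, C1, C9 and O4. N2 and O4 are neutral there, and N2 still bears the allyl group. C3 is a ring methylene, C1 bears the cyclopropyl group, and C9 bears its hydrogen and O4.

The geometries come from B3LYP-D3(BJ)/def2-SVP; the barriers, electronic energies in the gas phase, count from the separated molecules. This step's barrier reads 9.5 kcal/mol at B3LYP-D3(BJ)/def2-SVP and 13.9 kcal/mol at B3LYP-D3(BJ)/def2-TZVP, a move by +4.4 kcal/mol. The 194 steps of its class computed alike show +4.6 kcal/mol in the median for that change, eight of ten between +3.8 kcal/mol and +5.4 kcal/mol: this step lies inside that span. The barrier at B3LYP-D3(BJ)/def2-SVP with the class's median added came within 0.8 kcal/mol of the barrier at B3LYP-D3(BJ)/def2-TZVP in eight of ten or more of these steps: allow for as much on a next step of the class. For this step the sum is 14.1 kcal/mol and the barrier at B3LYP-D3(BJ)/def2-TZVP 13.9 kcal/mol: 0.2 kcal/mol apart, within the allowance.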